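How high is the barrier for this addition, and how far does that figure differ in other surroundings?

Two new bonds have to be made in `Br[C:1]#[N+:6][O-:2].CO/[CH:5]=[CH:8]\C>>CO[C@@H:5]1[O:2][N:6]=[C:1](Br)[C@@H:8]1C`: C1-C8 and O2-C5. No bond breaks outright in this step. C1-N6 drops to a double bond, from the triple bond drawn in `[O-:2][N+:6]#[C:1]Br`. C8-C5 drops to a single bond, from the double bond drawn in `C/C=C\OC`. O2-N6 is drawn as a single bond on both sides of the arrow, so the drawing alone shows no change there.

Take the partners in turn. The first, `[O-:2][N+:6]#[C:1]Br`, is a nitrile oxide: bromine sits on C1, C1 is joined to N6, and N6 is joined to O2, with a formal positive charge on N6 and a formal negative charge on O2. The second, `C/[CH:8]=[CH:5]\OC`, is an enol ether: C5 carries the methoxy group, C8 carries the methyl group, and each keeps one hydrogen. The labels say which end goes where: C1 bonds to the methyl-bearing C8, and O2 bonds to the methoxy-bearing C5. Both ends of the chain are then tied to the carbon pair, so a ring closes. The product `CO[C@@H:5]1[O:2][N:6]=[C:1](Br)[C@@H:8]1C` has a ring of five atoms as drawn, running O2, N6, C1, C8, C5. In it, C5 holds two oxygens, the methoxy oxygen and O2, and C1 keeps its bromine and has a double bond to N6. The formal charges are gone. Both C1-C8 and O2-C5 form in the same step, so the question concerns one saddle point and one barrier.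

Energies are electronic, at B3LYP-D3(BJ)/def2-SVP; the barrier is counted from the complex of the two partners; each number in a solvent rests on single points at the gas-phase geometries and is set against the gas phase; 0.5 kcal/mol or less counts as about the same. For this one step the calculation gives a barrier of 8.9 kcal/mol in the gas phase. At the saddle point the reacting atoms form a ring of five atoms: C1, N6, O2, C5 and C8. With the conductor-like model, acetonitrile raises the barrier by 0.3 kcal/mol; toluene raises it by 0.2 kcal/mol: both count as about the same as in the gas phase. The bromine stays on C1, the methoxy group on C5 and the methyl group on C8 throughout the step. With SMD, acetonitrile lowers the barrier by 0.2 kcal/mol; toluene raises it by 0.1 kcal/mol: both count as about the same as in the gas phase. For each solvent the two continuum models, the conductor-like one and SMD, give barriers within 0.5 kcal/mol of each other. Both C5 and C8 are stereocentres in the product as drawn. The charges are IAO charges. The labelled atoms are C1, N6 and O2 of the nitrile oxide and C5 and C8 of the enol ether; at them C1-C8 and O2-C5 form, C1-N6 drops to a double bond, C8-C5 drops to a single bond, and O2-N6 is drawn single on both sides. Signs aside, the labelled atoms bear 0.12 e less charge at the transition state than at the reactant end of the path. Take 100 steps computed alike whose labelled atoms bear over 0.10 e less charge, signs aside, at the transition state: acetonitrile in the conductor-like model lowers the barrier in 31 of them, leaves it about the same in 37 and raises it in 32; this step is among the 37 with about the same barrier; in SMD acetonitrile leaves this step's barrier about the same.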